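Reading the drawing first: `C[C:7]#[CH:5].c1cc([S:8][OH:6])ccn1>>C/[CH:7]=[CH:5]/[S@:8](c1ccncc1)=[O:6]`. On the alkyne side, C7 carries a methyl group and C5, the terminal carbon, carries one hydrogen; the molecule is propyne, with the triple bond between C7 and C5. The partner is a sulfenic acid: S8 sits directly on a pyridine ring, at the ring carbon opposite the ring nitrogen, and S8 also holds O6, which carries H6. Two atoms of the alkyne and three of the acid are the ones to watch. H6 crosses over: O6-H6 breaks and C7-H6 forms, and in the same step C5-S8 forms, so the sulfur lands on the terminal carbon and the hydrogen on the methyl-bearing carbon. New in the product: C7 bears the former H6 beside its methyl group, C5 bears S8 beside its own hydrogen, and C7-C5 is drawn as a double bond, with the methyl group and S8 on opposite sides of it. S8 is now a sulfoxide sulfur, with O6 double-bonded to it, and is drawn as a stereocentre.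

For this reaction's class there is a card (the numbers of one class's reactions, counted together), made from 43 reactions that we computed ourselves; as drawn, each is a syn addition of a sulfenic acid to an alkyne over five centres, giving the vinyl sulfoxide; they all pair a terminal alkyne with methanesulfenic acid or another sulfenic acid; the card takes, of each reaction, the path that forms the new stereogenic double bond in the (E) form. The card's reactions differ from one another in the group on the triple bond and the group on the sulfur of a sulfenic acid; in all else that is drawn they are alike. Electronic energies throughout, at ωB97M-V/def2-TZVP//B3LYP-D3(BJ)/def2-SVP in the gas phase; barriers are measured from the separated molecules. From 9.9 kcal/mol to 17.8 kcal/mol run the middle eight tenths of the card's barriers; the median of all is 14.5 kcal/mol. Tried on its own members, each left out in turn, the median of the others misses the calculated barrier by 2.6 kcal/mol on the mean; 42% of these estimates lie within two kcal/mol. Left out in its turn, this reaction is given 14.5 kcal/mol. This reaction's barrier from the calculation itself is 17.8 kcal/mol. Against the card's middle eight tenths this barrier lies at the span's upper edge, within 0.1 kcal/mol of that end. At 3.3 kcal/mol too low, the estimate's miss is larger than the card's mean error of 2.6 kcal/mol. At the saddle point, for C7-H6 eight of ten of the card's reactions have 1.41 Å to 1.57 Å, the card estimates 1.49 Å, and the calculation gives 1.40 Å; for C5-S8 eight of ten of the card's reactions have 2.28 Å to 2.38 Å, the card estimates 2.33 Å, and the calculation gives 2.38 Å; for O6-H6 eight of ten of the card's reactions have 1.09 Å to 1.19 Å, the card estimates 1.14 Å, and the calculation gives 1.21 Å.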